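On seeing `C[Si:3](C)(c1ccc(Br)cc1)[CH2:2][C:8]#[N:4]>>C[Si:3](C)(c1ccc(Br)cc1)[N:4]=[C:8]=[CH2:2]`, the forecaster thought of silicon bridging C2 and N4 in a cyclic arrangement with C8. As drawn, from left to right, this step is a 1,3 shift of silicon from carbon to nitrogen in alpha-silyl nitriles. What can be read off the drawing before anything has to be estimated? Si3-C2 breaks and Si3-N4 forms. C8 stays bound to both C2 and N4 on either side of the arrow, and the two methyl groups and the bromophenyl ring stay on silicon. On the right of the arrow, C2 is a methylene end.

What remains to be known is how stretched these two bonds are at the saddle point, what it costs to get there, and how the saddle point divides the journey. The forecaster reasoned that Si3-C2 would have to stretch while the bond to nitrogen would be only partly formed. Both bonds were expected to be elongated at the saddle point. A cyclic transition state with pentacoordinate-like silicon should cost energy, and that cost should appear in the barrier. The forecaster judged the step close to thermoneutral. It inferred a central transition state from that.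

Geometry comes first, as the quantity nearest to the drawing. How far has silicon left C2 at the saddle point? The optimised structures give Si3-C2 measuring 1.93 Å at the reactant end of the path and Si3-C2 measuring 2.50 Å at the transition state. The forecast of 2.30 Å for Si3-C2 was 0.20 Å too short.

What of the bond to nitrogen? The path ends with Si3-N4 measuring 1.77 Å at the product end of the path, and the saddle point has Si3-N4 measuring 2.28 Å at the transition state. The forecast of 2.10 Å for Si3-N4 was 0.18 Å too short.

Those are the distances. What does reaching them cost? The level is B3LYP-D3(BJ)/def2-SVP in the gas phase, the energies are given in electronic energy and a barrier is counted from the minimum at the reactant end of the path, unless something else is named. For this climb the calculation gives a barrier of 54.8 kcal/mol in electronic energy above the minimum at the reactant end of the path at B3LYP-D3(BJ)/def2-SVP in the gas phase. The blind forecast of 31.0 kcal/mol for the barrier in electronic energy above the minimum at the reactant end of the path at B3LYP-D3(BJ)/def2-SVP in the gas phase was 23.8 kcal/mol too low.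

And how do the two ends of the path compare? Computed, they are separated by a 7.7 kcal/mol reaction energy in electronic energy between the minima at the two ends of the path at B3LYP-D3(BJ)/def2-SVP in the gas phase. At this level, the step is further uphill than the forecaster's guess of close to thermoneutral. Does anything interrupt the path on the way? The path runs in one stage.

How much of each bond exists at the saddle point? Distances alone leave that question open. The charges are IAO charges and the bond orders are of Wiberg's kind, in the IAO basis. The two bonds at silicon appear as Si3-N4 with a bond order of 0.21 at the transition state and Si3-C2 with a bond order of 0.21. The chain between them has C2-C8 with a bond order of 1.34 and C8-N4 with a bond order of 2.32.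

Where is the charge meanwhile? Set Si3 with a charge of 1.11 e at the reactant end of the path beside Si3 with a charge of 1.24 e at the transition state. At the nitrogen end, compare N4 with a charge of -0.26 e at the reactant end of the path with N4 with a charge of -0.39 e at the transition state. At the carbon end, compare C2 with a charge of -0.56 e at the reactant end of the path with C2 with a charge of -0.54 e at the transition state.

How far has each bond travelled? Si3-C2 has covered 76% of the way to its product bond order, and Si3-N4 has covered 24% of the way to its product bond order. Si3-C2 is further along than Si3-N4 at the transition state, and along the path Si3-C2 changes before Si3-N4. Taking the pair as one motion, the two forming and breaking bonds have made 50% of their change in bond order on average at the transition state, with a synchronicity of 0.48 at the transition state. There remains the character of the saddle point as a whole. The blind forecast that the transition state would be central holds: this is a central transition state.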